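`C[C:6]1=[C:7](c2cccc(F)c2)[C@@H:2]2CC[C@H:3]1[C:9]2=[O:4]>>C[C:6]1=[CH:3]CC[CH:2]=[C:7]1c1cccc(F)c1.[C-:9]#[O+:4]`

`C[C:6]1=[C:7](F)[C@H:2]2CC[C@@H:3]1[C:9]2=[O:4]>>C[C:6]1=[CH:3]CC[CH:2]=[C:7]1F.[C-:9]#[O+:4]`

Read from left to right, both reactions drawn here are of one class: each is a cheletropic loss of carbon monoxide from a cyclic ketone to a diene.

Same in both: the starting molecule is a bicyclic ketone. Its skeleton is a six-membered carbon ring with a single carbonyl carbon bridging across it, and that ring holds one carbon-carbon double bond and two methylene groups. C9 is the bridging carbonyl carbon, double-bonded to O4 and joined to the bridgehead carbons C2 and C3. C6 and C7 are the alkene carbons: C6 is bonded to C3 and carries a methyl group, and C7 is bonded to C2. In both the 3-fluorophenyl member and the fluoro member, C2-C9 and C3-C9 break and no bond forms. As drawn, C2-C7 rises to a double bond, C6-C3 rises to a double bond, C9-O4 rises to a triple bond, and C7-C6 drops to a single bond. C9 and O4 leave as carbon monoxide. The other product is the diene, a six-membered ring with its double bonds C6-C3 and C2-C7 joined through C7-C6, and the methyl group stays on C6.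

The one thing changed is the group on C7. In the 3-fluorophenyl member it is a benzene ring with fluorine meta to the point of attachment; in the fluoro member it is a single fluorine atom bonded straight to C7. Either way, C7 is in neither breaking bond, sits right next to C2, an end of the breaking C2-C9 bond, and keeps its group in the diene.

The numbers compared are electronic energies at B3LYP-D3(BJ)/def2-SVP; the two barriers have one kind of zero: the reactant at its lowest located minimum; no structure is optimised anew in the solvent model: the geometries are the gas-phase ones; no lower barrier is named where the two lie within 1.0 kcal/mol.

In the gas phase one finds a barrier of 36.5 kcal/mol for the 3-fluorophenyl member and of 34.0 kcal/mol for the fluoro member; the gap is 2.5 kcal/mol, and the lower barrier is the fluoro member's.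

The barriers in a conductor-like polarizable continuum model of acetonitrile are 38.7 kcal/mol for the 3-fluorophenyl member and 35.6 kcal/mol for the fluoro member, a gap of 3.1 kcal/mol with the fluoro member as the lower.

The barriers move by +2.2 kcal/mol for the 3-fluorophenyl member and by +1.6 kcal/mol for the fluoro member between the gas phase and the conductor-like model of acetonitrile; with its sign, as the fluoro member's barrier less the 3-fluorophenyl member's, the gap reads -2.5 kcal/mol and then -3.1 kcal/mol: a move of 0.6 kcal/mol.

Across 320 counted pairs of 264 reactions in this class, a single barrier moves by a median of 2.0 kcal/mol, the gap of a pair by a median of 0.3 kcal/mol, signs left aside; eight of ten gaps keep within 0.6 kcal/mol; among the 131 pairs with a called gap in the gas phase the order is the same in the conductor-like model of acetonitrile for 116, the other way round for none and too close to call for 15; this pair is among those counted.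

If a further pair of this class is in question, take the gap in the gas phase as the estimate of the gap in the conductor-like model of acetonitrile, usually to within 0.6 kcal/mol; against a gap's 0.3 kcal/mol, a barrier's own median move is 2.0 kcal/mol: twice as much or more; these numbers leave aside how near the continuum model comes to the truth.

For this pair the gap's move is 0.6 kcal/mol: within the 0.6 kcal/mol of eight in ten; the fluoro member has the lower barrier in the gas phase and in the conductor-like model of acetonitrile alike: the order holds.

How often such an estimate holds was counted on some computed cases of the class; for further cases it may hold less often.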